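How high is the barrier of the step `Br[C:1]#[N+:8][O-:6].C[C:5](Oc1ccccc1)=[CH2:4]>>C[C@@:5]1(Oc2ccccc2)[O:6][N:8]=[C:1](Br)[CH2:4]1`, and what does that number depend on? C1 carries a bromine atom and is joined by a triple bond to N8, which carries O6. C5 carries a methyl group and a phenoxy group, and its neighbour C4 is a bare methylene end. C1-C4 and O6-C5 are new bonds, C1-N8 drops to a double bond, and C4-C5 drops to a single bond. The product holds a ring of five atoms. The step drawn here, read from left to right, is a 1,3-dipolar cycloaddition of a nitrile oxide to an alkene.

The forecaster reasoned that the bromine on C1 would make the dipole more electrophilic. That should pair well with the electron-rich alkene and should reduce the barrier. The forecaster expected the disubstituted end C5 to offset part of that gain. It reasoned that trading two pi bonds for two sigma bonds and a ring should release energy. It expected the quaternary centre at C5 to trim that release.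

One convention comes first: unless something else is named, an energy here is an electronic energy at ωB97M-V/def2-TZVP on geometries from B3LYP-D3(BJ)/def2-SVP in the gas phase and a barrier is counted from the separated molecules. The calculation gives a 9.0 kcal/mol barrier above the separated molecules, in electronic energy at ωB97M-V/def2-TZVP//B3LYP-D3(BJ)/def2-SVP in the gas phase. On the height of the saddle point, the blind forecast of 12.0 kcal/mol for the barrier in electronic energy above the separated molecules at ωB97M-V/def2-TZVP//B3LYP-D3(BJ)/def2-SVP in the gas phase was 3.0 kcal/mol too high.

The kinds of energy now follow one another, starting from that bare value. Zero-point energy brings a 9.5 kcal/mol barrier above the separated molecules, in electronic energy with zero-point energy at ωB97M-V/def2-TZVP//B3LYP-D3(BJ)/def2-SVP in the gas phase. Enthalpy brings an 8.9 kcal/mol barrier above the separated molecules, in enthalpy at ωB97M-V/def2-TZVP//B3LYP-D3(BJ)/def2-SVP in the gas phase. The harmonic free energy shows a 21.8 kcal/mol barrier above the separated molecules, in free energy (harmonic, 1 atm) at ωB97M-V/def2-TZVP//B3LYP-D3(BJ)/def2-SVP in the gas phase. The low-mode treatment gives a 21.8 kcal/mol barrier above the separated molecules, in free energy (low modes after Grimme, 1 atm) at ωB97M-V/def2-TZVP//B3LYP-D3(BJ)/def2-SVP in the gas phase.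

A standard state says at which pressure or concentration each species is counted in a free energy, and for a dissolved species that reference is a fixed molar concentration. On the molar standard state, the harmonic treatment shows a 19.9 kcal/mol barrier above the separated molecules, in free energy (harmonic, 1 M) at ωB97M-V/def2-TZVP//B3LYP-D3(BJ)/def2-SVP in the gas phase. The low-mode treatment on that standard state shows a 19.9 kcal/mol barrier above the separated molecules, in free energy (low modes after Grimme, 1 M) at ωB97M-V/def2-TZVP//B3LYP-D3(BJ)/def2-SVP in the gas phase.

The zero of the count can also move, from the separated molecules to the complex that the two partners form at the reactant end of the path. The calculation then has a 13.9 kcal/mol barrier above the complex of the two partners, in electronic energy at ωB97M-V/def2-TZVP//B3LYP-D3(BJ)/def2-SVP in the gas phase. The free energy with low modes treated after Grimme shows a 14.8 kcal/mol barrier above the complex of the two partners, in free energy (low modes after Grimme, 1 atm) at ωB97M-V/def2-TZVP//B3LYP-D3(BJ)/def2-SVP in the gas phase. Counted from the complex of the two partners the barrier in electronic energy at B3LYP-D3(BJ)/def2-SVP in the gas phase is 7.3 kcal/mol higher than counted from the separated molecules. The depth of the complex is no sharp number here: in a double-zeta basis close partners borrow each other's basis functions, and that lowers both the complex and the transition state by a few kcal/mol against the separated molecules.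

The last question is where the step leads. The path has a reaction energy of -57.5 kcal/mol between the minima at the two ends of the path, in electronic energy at ωB97M-V/def2-TZVP//B3LYP-D3(BJ)/def2-SVP in the gas phase. The geometry method gives a reaction energy of -47.9 kcal/mol between the minima at the two ends of the path, in electronic energy at B3LYP-D3(BJ)/def2-SVP in the gas phase. The two sides show a reaction energy of -62.5 kcal/mol between the separate, relaxed molecules of the two sides, in electronic energy at ωB97M-V/def2-TZVP//B3LYP-D3(BJ)/def2-SVP in the gas phase. The blind forecast of -42.0 kcal/mol for the reaction energy in electronic energy between the separate, relaxed molecules of the two sides at ωB97M-V/def2-TZVP//B3LYP-D3(BJ)/def2-SVP in the gas phase was 20.5 kcal/mol too high.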